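In `C[N-:5][N+:6]#[C:9]c1ccc(F)cc1.Br[C:8]#[CH:7]>>C[n:5]1[n:6][c:9](-c2ccc(F)cc2)[cH:7][c:8]1Br`, the groups at the reacting atoms can be read off directly: a methyl group sits on N5, a fluorinated phenyl ring sits on C9, a bromine sits on C8 and a hydrogen sits on C7. The step drawn here, read from left to right, is a 1,3-dipolar cycloaddition of a nitrile imine to an alkyne.

The nitrile imine `C[N-:5][N+:6]#[C:9]c1ccc(F)cc1` contributes a chain of three reacting atoms: N5, N6 and C9. N5 bears the methyl group and a formal negative charge, and a single bond joins it to N6. N6 bears a formal positive charge and carries no substituent, and a triple bond joins it to C9. C9 carries the phenyl ring directly, and the fluorine stands para to that attachment. The alkyne `Br[C:8]#[CH:7]` contributes two reacting atoms, C8 and C7, joined by a triple bond. Its two ends are different as drawn: C8 bears the bromine and C7 bears the hydrogen.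

Both ends of the three-atom chain bond to the alkyne. The carbon end of the chain meets the hydrogen-bearing end of the alkyne, and the new bond C9-C7 forms. The methyl-bearing nitrogen meets the bromine-bearing end, and the new bond N5-C8 forms. Each of the two triple bonds gives way: C9-N6 drops to a double bond, and C7-C8 drops to a double bond. N5 and N6 remain bonded to each other, and no bond breaks. At the saddle point, the reacting atoms N5, N6, C9, C7 and C8 form a ring of five atoms.

The product `Cn1nc(-c2ccc(F)cc2)cc1Br` contains a new five-membered ring of two nitrogen and three carbon atoms and carries no formal charges. Its bromine stands on the ring carbon bonded to the methyl-bearing nitrogen, and its aryl group stands on the ring carbon bonded to the unsubstituted nitrogen.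

In this class two molecules meet at the saddle point; level, geometries and harmonic frequencies: B3LYP-D3(BJ)/def2-SVP; ideal gases, 298.15 K, 1 atm each; barriers count from the separated molecules. A Gibbs free energy of activation adds to the electronic barrier the changes in zero-point energy, thermal enthalpy and, times minus the temperature, entropy. A correction of +12.1 kcal/mol leads from 3.3 kcal/mol in electronic energy to 15.4 kcal/mol in free energy. By itself the entropy term is +12.0 kcal/mol: two molecules that moved freely are one unit at the saddle point, and that motion is now vibration. 108 reactions counted for the class: a median correction of +12.3 kcal/mol, four in five between +11.3 kcal/mol and +13.9 kcal/mol; here it lies inside that range. Adding 12.3 kcal/mol to the electronic barrier of each of these reactions gave the one in free energy to within 1.6 kcal/mol in at least four cases in five: the margin to keep. This reaction's own sum, 15.6 kcal/mol, misses the computed 15.4 kcal/mol by 0.2 kcal/mol: inside the margin.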